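`C/[C:4](=[CH:9]\O)[C:3](C)(O)[CH:8]=O`

A: Start with the ring of four atoms in which the bonds change: C3, C4, C9 and C8. In the reactant `C/[C:4](=[CH:9]\O)[C:3](C)(O)[CH:8]=O`, C3 carries a methyl group, a hydroxyl group and the formyl carbon C8. Next to C3 stands C4, which is doubly bonded to C9, and C9 bears a hydroxyl group of its own.

B: And the product?

A: `C/[C:4]([CH:9](O)[CH:8]=O)=[C:3](/C)O`. The formyl group now stands on C9. So C3-C8 breaks and C8-C9 forms. In the drawings C4-C9 drops to a single bond and C3-C4 rises to a double bond. The enol unit has moved from one end of the three-carbon chain to the other, and the formyl carbon has crossed over it.

B: Then C8 has to hold on to two carbons somewhere on the way. My questions: where on the path does the transition state lie, how high is it, and how far has each of the two bonds to C8 changed at the points we look at?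

A: Two conventions before any number. For the bonds, bond orders are Wiberg bond orders in the IAO basis. For the energies, unless something else is named, an energy here is an electronic energy at B3LYP-D3(BJ)/def2-SVP in the gas phase, and a barrier is counted from the minimum at the reactant end of the path.

B: Good. Take a point close to the reactant end and look at the formyl carbon between its old partner and its new one.

A: There the computed path has this: 3% into the stretch of the path in which the bonds change, the electronic energy at B3LYP-D3(BJ)/def2-SVP in the gas phase stands at 17.0 kcal/mol above the minimum at the reactant end of the path; C8-C9 is 2.48 Å long (bond order 0.08), C3-C8 is 1.58 Å long (0.89).

B: Now the top. Where does it come?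

A: In the calculation the transition state comes at 50% of the stretch of the path in which the bonds change. Also, judged by how far the bond changes have come, the transition state is central.

B: And the two bonds to C8, each taken by itself?

A: For the new bond, C8-C9 is half changed at 52% of the stretch of the path in which the bonds change. For the old one, C3-C8 is half changed at 48% of that stretch.

B: Does anything interrupt the passage, a resting place for the migrating group?

A: According to the calculation, the path runs in one stage.

B: Go on to the product side, then. Same two distances, same two bond orders, with C8 past the top.

A: On that side, 77% into the stretch of the path in which the bonds change, the electronic energy at B3LYP-D3(BJ)/def2-SVP in the gas phase stands at 33.1 kcal/mol above the minimum at the reactant end of the path; C8-C9 is 1.74 Å long (bond order 0.80), C3-C8 is 2.29 Å long (0.14).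

B: That leaves the height. What does the crossing of the formyl group cost?

A: The geometry's own method yields a 57.7 kcal/mol barrier in electronic energy above the minimum at the reactant end of the path at B3LYP-D3(BJ)/def2-SVP in the gas phase.

B: And with the second functional on the same geometries?

A: That single-point treatment yields a 61.4 kcal/mol barrier in electronic energy above the minimum at the reactant end of the path at ωB97M-V/def2-TZVP//B3LYP-D3(BJ)/def2-SVP in the gas phase.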